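Bonds to account for in `CCC(=O)[N-:3][N+:7](C)=[CH2:8].CC(=O)O[CH:9]=[CH2:4]>>CCC(=O)[N:3]1[N:7](C)[CH2:8][CH2:4][C@H:9]1OC(C)=O`: C8-C4 and N3-C9 form, while C8-N7 and C4-C9 each drop to a single bond. The step drawn here, read from left to right, is a 1,3-dipolar cycloaddition of an azomethine imine to an alkene.

Notes on the two partners. The dipole is `[CH2:8]=[N+:7](C)[N-:3]C(=O)CC`. Its N3 carries the formal minus charge and sits between the carbonyl carbon of a propanoyl group and N7. N7 carries the formal plus charge and a methyl group, and its double bond runs to C8, a methylene end. The alkene is vinyl acetate, `[CH2:4]=[CH:9]OC(C)=O`. C4 is its unsubstituted methylene end, and C9 carries one hydrogen and the acetoxy group, joined through the oxygen.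

Orientation as drawn: the methylene end of the dipole bonds to the methylene end of the alkene, and N3 bonds to the carbon bearing the acetoxy group. The transition state of this step has the endo shape.

The product has a new five-membered ring. Its members are N3, N7, C8, C4 and C9, and both formal charges are gone. N3 now bears the propanoyl group as an amide nitrogen, and C9 now bears N3, C4, the acetoxy group and one hydrogen, drawn as a stereocentre of one defined configuration.

The class here is one where two molecules meet at the saddle point; the barriers stand above the separated molecules, and B3LYP-D3(BJ)/def2-SVP supplied energies, geometries and harmonic frequencies, for ideal gases at 298.15 K, 1 atm each. Three terms lead from the electronic barrier to the free energy of activation: zero-point energy, thermal enthalpy, and minus the temperature times the entropy, each as a change. The electronic barrier of this step, 5.7 kcal/mol, becomes 21.3 kcal/mol in free energy: the correction amounts to +15.6 kcal/mol. By itself the entropy term is +14.5 kcal/mol: two molecules that moved freely are one unit at the saddle point, and that motion is now vibration. Among 339 steps of this class the correction runs from +14.2 kcal/mol to +16.0 kcal/mol in four cases of five, with +15.1 kcal/mol as its median; the step told here lies inside that range. An estimate for a further step of the class: its electronic barrier and 15.1 kcal/mol on top, give or take 0.9 kcal/mol; at least four counted steps in five bear that out. On this step the rule predicts 20.8 kcal/mol, the calculation finds 21.3 kcal/mol, 0.5 kcal/mol away, inside the margin. On the same geometries the more reliable ωB97M-V/def2-TZVP gives this step an electronic barrier of 14.2 kcal/mol.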